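Look first at what sits on the reacting atoms in `COC(=O)[N:8]=[N+:7]=[N-:3].C[C:2]#[C:6]C(F)(F)F>>COC(=O)[n:8]1[n:7][n:3][c:2](C)[c:6]1C(F)(F)F`. N8 carries the ester group, and N3 stands bare at the far end of the azide, with N7 between them. On the alkyne, C2 carries the methyl group and C6 carries the trifluoromethyl group. Two bonds form, N8-C6 and N3-C2. The product holds a five-membered ring.

The step drawn here, read from left to right, is a 1,3-dipolar cycloaddition of an azide to an alkyne.

What barrier would you expect from these structures alone? The forecaster reasoned that the ester group would lower the frontier orbitals of the azide. The forecaster thought that the trifluoromethyl group would leave the alkyne electron-poor as well. The forecaster concluded that both partners were deactivated, and it expected a raised barrier. An internal alkyne should also be slower than a terminal one, to the forecaster. And the energy of the whole step? The forecaster reasoned that pi bonding would be exchanged for the two new bonds. The forecaster expected the new ring to add to the gain.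

Now turn to the calculation. Here the level is ωB97M-V/def2-TZVP//B3LYP-D3(BJ)/def2-SVP in the gas phase, energies are told in electronic energy and a barrier is measured from the separated molecules, save where something else is named. The saddle point stands at a barrier of 21.2 kcal/mol at ωB97M-V/def2-TZVP//B3LYP-D3(BJ)/def2-SVP in the gas phase, in electronic energy, above the separated molecules. The blind forecast of 25.0 kcal/mol for the barrier in electronic energy above the separated molecules at ωB97M-V/def2-TZVP//B3LYP-D3(BJ)/def2-SVP in the gas phase lies 3.8 kcal/mol over the calculated value.

But which barrier do you mean, when one saddle point can be quoted in several ways? Bring in the vibrations at their lowest level and you have a barrier of 21.8 kcal/mol at ωB97M-V/def2-TZVP//B3LYP-D3(BJ)/def2-SVP in the gas phase, in electronic energy with zero-point energy, above the separated molecules. Go on to enthalpy and you reach a barrier of 21.5 kcal/mol at ωB97M-V/def2-TZVP//B3LYP-D3(BJ)/def2-SVP in the gas phase, in enthalpy, above the separated molecules. The next kind of energy is free energy, which comes to a barrier of 33.6 kcal/mol at ωB97M-V/def2-TZVP//B3LYP-D3(BJ)/def2-SVP in the gas phase, in free energy (harmonic, 1 atm), above the separated molecules. Treat the low modes differently and the figure reads as a barrier of 34.7 kcal/mol at ωB97M-V/def2-TZVP//B3LYP-D3(BJ)/def2-SVP in the gas phase, in free energy (low modes after Grimme, 1 atm), above the separated molecules.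

What about the standard state? For a free energy it is the fixed reference concentration of each dissolved species, taken on a molar scale in place of a gas pressure. On that footing you find a barrier of 31.7 kcal/mol at ωB97M-V/def2-TZVP//B3LYP-D3(BJ)/def2-SVP in the gas phase, in free energy (harmonic, 1 M), above the separated molecules. With both choices made at once, the calculation has a barrier of 32.8 kcal/mol at ωB97M-V/def2-TZVP//B3LYP-D3(BJ)/def2-SVP in the gas phase, in free energy (low modes after Grimme, 1 M), above the separated molecules.

Now hold the structures still and change the method. Keeping the structures of the saddle point and of the minima on both sides as B3LYP-D3(BJ)/def2-SVP gave them, the barrier in electronic energy above the separated molecules in the gas phase is 14.6 kcal/mol at B3LYP-D3(BJ)/def2-SVP, 13.5 kcal/mol at B3LYP-D3(BJ)/6-31G(d), 18.6 kcal/mol at M06-2X/6-31G(d), 23.9 kcal/mol at ωB97X-D/def2-TZVP and 21.2 kcal/mol at ωB97M-V/def2-TZVP. How does each one stand against the method that made the geometry? In electronic energy in the gas phase, the change from B3LYP-D3(BJ)/def2-SVP to B3LYP-D3(BJ)/6-31G(d)//B3LYP-D3(BJ)/def2-SVP lowers the barrier, counted from the separated molecules, by 1.1 kcal/mol. Next, in electronic energy in the gas phase, the change from B3LYP-D3(BJ)/def2-SVP to M06-2X/6-31G(d)//B3LYP-D3(BJ)/def2-SVP raises the barrier, counted from the separated molecules, by 4.0 kcal/mol. Finally, in electronic energy in the gas phase, the change from B3LYP-D3(BJ)/def2-SVP to ωB97X-D/def2-TZVP//B3LYP-D3(BJ)/def2-SVP raises the barrier, counted from the separated molecules, by 9.3 kcal/mol.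

Where does the step lead? The path ends with a -58.8 kcal/mol reaction energy at ωB97M-V/def2-TZVP//B3LYP-D3(BJ)/def2-SVP in the gas phase, in electronic energy, between the minima at the two ends of the path. The geometry's own method gives a -57.7 kcal/mol reaction energy at B3LYP-D3(BJ)/def2-SVP in the gas phase, in electronic energy, between the minima at the two ends of the path. The step also has a -63.6 kcal/mol reaction energy at ωB97M-V/def2-TZVP//B3LYP-D3(BJ)/def2-SVP in the gas phase, in electronic energy, between the separate, relaxed molecules of the two sides. The blind forecast of -56.0 kcal/mol for the reaction energy in electronic energy between the separate, relaxed molecules of the two sides at ωB97M-V/def2-TZVP//B3LYP-D3(BJ)/def2-SVP in the gas phase lies 7.6 kcal/mol over the calculated value.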